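`C/[N+:7]([CH2-:2])=[CH:5]/[C:3](C)=[O:8].CCO[C:6]#[CH:1]`

What does putting an acetyl group on C5 in place of a vinyl group do to this ring closure?

One group changes and nothing else: C5 carries an acetyl group in one member and a vinyl group in the other. Here is the acetyl member, `C/[N+:7]([CH2-:2])=[CH:5]/[C:3](C)=[O:8].CCO[C:6]#[CH:1]>>CCO[C:6]1=[CH:1][CH2:2][N:7](C)[C@@H:5]1[C:3](C)=[O:8]`, and here is the vinyl member, `C=C/[CH:5]=[N+:7](/C)[CH2-:2].CCO[C:6]#[CH:1]>>C=C[C@@H:5]1[N:7](C)[CH2:2][CH:1]=[C:6]1OCC`. Read the drawings atom by atom. In both, one partner holds a chain of three atoms, C5, N7 and C2, with N7 drawn plus and C2 drawn minus. The other partner is the same alkyne in both, with the ethoxy group on C6 and a hydrogen on C1. Two bonds form, C5-C6 and C2-C1, and the product holds a five-membered ring made of C5, C6, C1, C2 and N7. The triple bond C6-C1 ends as a double bond in that ring, the double bond C5-N7 ends as a single bond, and the plus and the minus are gone. Now place the change. C5 gains a bond in this step, so the varied group stands directly on a reacting atom. In the acetyl member, C3 is bonded to C5 and O8 is double-bonded to C3. That leaves three questions. How high is the barrier in each member? What does each transition state look like? Where does the step end?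

Start with the barrier, and with what the energies in this answer mean: what follows is electronic energy at ωB97M-V/def2-TZVP on geometries from B3LYP-D3(BJ)/def2-SVP in the gas phase, with each barrier counted from the separated molecules, wherever nothing else is named. Going from the vinyl member to the acetyl member raises the barrier in electronic energy above the separated molecules at ωB97M-V/def2-TZVP//B3LYP-D3(BJ)/def2-SVP in the gas phase by 4.1 kcal/mol, from 0.9 kcal/mol to 5.0 kcal/mol.

Next, the transition state of each member. Charges are IAO charges and bond orders are Wiberg bond orders in the IAO basis, at B3LYP-D3(BJ)/def2-SVP. The group stands on C5. The bond to ask about next is C5-C6, with C2-C1 beside it at the other end of the chain. How do these two stand in each member? At the transition state of the acetyl member, C2-C1 and C5-C6 are about equally far along, and at the transition state of the vinyl member, C2-C1 and C5-C6 are about equally far along. As for the position along the path, the transition state is early in both members. Side by side at the saddle point, the two members are about the same in the mean share of their change in bond order that the two forming bonds have made, the charge on C6, the charge on C1 and the synchronicity, all at the transition state.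

Now the end of the step, the ring of the drawings. The reaction energy in electronic energy between the separate, relaxed molecules of the two sides at ωB97M-V/def2-TZVP//B3LYP-D3(BJ)/def2-SVP in the gas phase for the acetyl member, -81.5 kcal/mol, is higher than that for the vinyl member, -92.2 kcal/mol.

Back at the transition state, the two ends of the chain remain. Start with the atom that bears the group: the charge on C5 at the transition state of the vinyl member, -0.13 e, is more positive than that at the transition state of the acetyl member, -0.20 e. At the other end of the chain, the charge on C2 at the transition state of the vinyl member, -0.27 e, is more negative than that at the transition state of the acetyl member, -0.20 e. Does the charge on C2 go along with the barrier in this pair?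

In this pair the lower barrier in electronic energy above the separated molecules at ωB97M-V/def2-TZVP//B3LYP-D3(BJ)/def2-SVP in the gas phase goes with the more negative charge on C2 at the transition state.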